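Student: How high is the boat barrier when the allyl group of `[CH2:7]=[CH:2][CH2:5][S:1][C:6](=[CH2:3])c1ccco1` moves from sulfur to carbon, and what does the transition state look like?

Tutor: Let us begin with the first thought of somebody who saw only the drawn structures. The forecaster reasoned that one sigma bond is merely traded for another. It reasoned further that a thiocarbonyl double bond would be a poor exchange for a carbon-carbon double bond. The driving force was therefore expected to be slight, and the transition state was expected to sit near the middle of the path.

Then the lengths. The forecaster argued that sulfur is polarizable and that its bonds to carbon are long and weak. The breaking bond should therefore be stretched beyond an ordinary single bond of its kind at the saddle point. The forming carbon-carbon bond was expected to be still long there.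

Then the height. The forecaster thought that the furan ring on C6 would conjugate with the developing thiocarbonyl group and would bring the barrier down somewhat. It reasoned that the boat shape would carry a penalty from eclipsing along the ring and from the closeness of C2 and C6. That penalty was expected to be softened by the long bonds to sulfur, yet it was expected to remain. The barrier should thus end up above that of a chair.

Now let us read the structures ourselves, with the labels in place: `c1coc([C:6]([S:1][CH2:5][CH:2]=[CH2:7])=[CH2:3])c1>>c1coc([C:6](=[S:1])[CH2:3][CH2:7][CH:2]=[CH2:5])c1`. In the reactant S1 carries the allyl group through C5 and is bonded to C6, which also bears the furan ring and the methylene end C3. C3-C7 forms. S1-C5 breaks. In the drawings C6-S1 rises to a double bond and C3-C6 drops to a single bond. In the allyl part C5-C2 rises to a double bond and C2-C7 drops to a single bond. The atoms S1, C5, C2, C7, C3 and C6 make up the ring of six reacting atoms, and the shape studied is the boat. As for the course of the rearrangement, the path runs in one stage.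

What does the optimised saddle point look like? Take the new carbon-carbon bond. The geometry has C3-C7 measuring 2.21 Å at the transition state, on the way to C3-C7 measuring 1.55 Å at the product end of the path. On that distance, the blind forecast of 2.25 Å for C3-C7 at the transition state was 0.04 Å too long, which counts as a hit.

Next the bond to sulfur. It starts with S1-C5 measuring 1.85 Å at the reactant end of the path, and the saddle point shows S1-C5 measuring 2.39 Å at the transition state. The forecast of 2.45 Å for S1-C5 was 0.06 Å too long, which counts as a hit.

How far have the bonds come in terms of electrons? A word on terms: by bond order is meant the Wiberg bond order in the IAO basis, by charge the IAO charge, at B3LYP-D3(BJ)/def2-SVP. The calculation finds that C3-C7 has made 39% of its change in bond order at the transition state and that S1-C5 has made 54% of its change in bond order. Across the pair, on average the two forming and breaking bonds stand at 47% of their change in bond order. The four bonds that only change their order stand close to one another: the ring shows a bond order of 1.46 for C5-C2, a bond order of 1.47 for C2-C7 and a bond order of 1.45 for C3-C6, and beside them a bond order of 1.32 for C6-S1. The same analysis yields a synchronicity of 0.84 at the transition state. Regarding the place of the saddle point on the path, the blind forecast that the transition state would be central holds: the saddle point is central.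

The charges can be followed at sulfur. There the computed structures have S1 with a charge of 0.09 e at the reactant end of the path and S1 with a charge of -0.07 e at the transition state.

Only now do we need energies, and their convention comes with them: the level is ωB97M-V/def2-TZVP//B3LYP-D3(BJ)/def2-SVP in the gas phase and the energies are given in free energy (harmonic, 1 atm), unless something else is named; a barrier is counted from the reactant at its lowest located minimum. For the balance of the two sides the result is a -3.8 kcal/mol reaction energy in free energy (harmonic, 1 atm) between the separate, relaxed molecules of the two sides at ωB97M-V/def2-TZVP//B3LYP-D3(BJ)/def2-SVP in the gas phase. Your question about the climb is answered by a 30.8 kcal/mol barrier in free energy (harmonic, 1 atm) above the reactant at its lowest located minimum at ωB97M-V/def2-TZVP//B3LYP-D3(BJ)/def2-SVP in the gas phase. Set against that figure, the blind forecast of 32.0 kcal/mol for the barrier in free energy (harmonic, 1 atm) above the reactant at its lowest located minimum at ωB97M-V/def2-TZVP//B3LYP-D3(BJ)/def2-SVP in the gas phase was 1.2 kcal/mol too high, which counts as a hit.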